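`[CoH:4]<-1(<-[CH:3](Cn2ncc3n(cnc3C)c2=O)=[CH2:2]1)(<-[C-]#[O+])(<-[P:1](c1ccccc1)(C)C)<-[C-:5]#[O+]`

The organic partner is a terminal alkene, held side-on through C2 and C3 on a cobalt centre, and the side chain on C3 ends in a fused pair of nitrogen rings carrying a carbonyl and a methyl group. Here is the step: `[CoH:4]<-1(<-[CH:3](Cn2ncc3n(cnc3C)c2=O)=[CH2:2]1)(<-[C-]#[O+])(<-[P:1](c1ccccc1)(C)C)<-[C-:5]#[O+]>>[Co:4](<-[C-:5]#[O+])(<-[P:1](C)(C)c1ccccc1)(<-[C-]#[O+])[CH2:2][CH2:3]Cn1c(=O)n2c(cn1)c(C)nc2`. The drawing shows an insertion of an alkene into a cobalt-hydrogen bond that gives the linear alkyl. At the start Co4 carries dimethylphenylphosphine and two carbon monoxide ligands, alongside H4. Both energies and geometries were produced by OrbMol v2 (a neural network potential); OrbMol v2 approximates ωB97M-V/def2-TZVPD, and a small network taught at this level on similar steps corrected energies and geometries alike. All three points were computed with paired spins, as a singlet, and one arrangement of the ligands was computed.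

The forecaster had the drawing, the kind of step, the method and a note on the starting form, and no number. The forecaster counted a full shell on Co4 at the start and an alkyl one pair short of it at the end, and it judged that this unsaturation would eat part of the gain from trading a weak alkene hold for a carbon-hydrogen bond. It expected an agostic contact, likely from C3-H4 or a neighbouring hydrogen, to refill the vacant site in part, with the pendant carbonyl or a ring nitrogen as weak alternatives if the chain could reach. It reasoned that hydrogen migrates easily, its spherical orbital bonding in two directions at once, and that the alkene needed little reorganisation. It judged that the phosphine, a strong donor, weakened Co4-H4 moderately, while the carbon monoxides withdrew density and left the alkene weakly held and easily slipped, and it took these together to promise a low barrier. It reasoned that H4 would go to the substituted C3 while Co4 stayed on the terminal C2, easing crowding at the metal, and it expected a mildly exothermic step with the agostic help included. For the saddle point it expected a tight, somewhat early arrangement, with Co4-H4 stretched only slightly and C3-H4 still well above its final length.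

The alkene starts lined up with the bond from Co4 to H4, and on Co4, P1 starts opposite H4, and at the end it still stands opposite H4. C3-H4 forms while Co4-H4 and Co4-C3 turn into an agostic contact. The drawing leaves it out, but at the end H4 and C3 are still held by Co4, an agostic contact. Co4-H4 is 1.47 Å before the step, 1.50 Å in the transition state and 1.66 Å after the step. The guess for Co4-H4 in the transition state, 1.52 Å, proved 0.02 Å too long. C3-H4 is 1.64 Å in the transition structure and 1.20 Å after the step. The guess for C3-H4 in the transition state, 1.70 Å, turned out 0.06 Å too long. Co4-C3 moves from 2.19 Å before the step to 2.13 Å in the transition structure and to 2.16 Å after the step. At the transition state C3-C2 measures 1.40 Å; it is 1.36 Å before the step and 1.48 Å after the step, and Co4-C2 goes from 2.06 Å at the transition state to 1.96 Å after the step. Co4-P1 measures 2.16 Å at the transition state, against 2.18 Å before the step and 2.12 Å after the step, and Co4-C5 moves from 1.76 Å before the step to 1.79 Å in the transition structure and to 1.81 Å after the step.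

Energies are gas-phase electronic energy, measured from the first minimum. The computation returns an activation barrier of 2.7 kcal/mol. A single initial conformer stands behind the barrier. For the barrier the guess was 7.0 kcal/mol, 4.3 kcal/mol too high. Counted from the start, the final form is 2.5 kcal/mol lower, leaving a return barrier of 5.2 kcal/mol. The forecast of -5.0 kcal/mol for the end minus the start ended up 2.5 kcal/mol too low. In one direction, forward or back, the barrier is near the error of the method, and the electronic energies include no zero-point energy, and a hydrogen moves in this step. No other reactive group of the molecule was tested. Which carbon ends on cobalt was set by the drawing and not found by the calculation.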